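`O=c1o[c:2](-c2ccccc2)[cH:4][cH:8][cH:9]1.[CH:1]#[CH:3]>>O=C1O[C@@:2]2(c3ccccc3)[CH:4]=[CH:8][C@@H:9]1[CH:1]=[CH:3]2`

`O=c1o[c:2](-c2ccccc2)[cH:4][cH:8][cH:9]1.CS[C:3]#[CH:1]>>CS[C:3]1=[CH:1][C@H:9]2C(=O)O[C@:2]1(c1ccccc1)[CH:4]=[CH:8]2`

Read from left to right, both reactions drawn here are of one class: each is a Diels-Alder reaction of a 2-pyrone with an alkyne.

The single change between the two structures stands on C3, an alkyne carbon that gains a bond in the reaction: in the hydrogen member this carbon bears hydrogen, and in the methylthio member it bears a methylthio group, attached through sulfur. The alkyne is thus ethyne in the hydrogen member and methylthioethyne in the methylthio member, and C1 carries hydrogen in both. The pyrone is identical in the two reactions: a ring of five carbons and one oxygen, with a carbonyl group next to the ring oxygen. A phenyl group stands on C2, which is bonded to the ring oxygen, and the diene runs through C2, C4, C8 and C9. In each reaction two bonds form, C9-C1 and C2-C3, and none breaks as drawn. C4-C2 and C9-C8 each drop to a single bond, and C8-C4 rises to a double bond. C1-C3, a triple bond in the alkyne, is a double bond in the product. Each product is a bicyclic lactone with bridgeheads C2 and C9, linked by the C8-C4 double bond, by the C1-C3 double bond and by the ring oxygen with the carbonyl carbon. In the methylthio member's product, the methylthio group stands on the alkene carbon C3, next to the phenyl-bearing bridgehead C2.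

The two barriers have one kind of zero: the separated molecules; both kinds of energy rest on the geometries computed at B3LYP-D3(BJ)/def2-SVP, and the harmonic frequencies are computed there too; gaps of 1.0 kcal/mol or less are left uncalled; all barriers here come from one level, B3LYP-D3(BJ)/def2-SVP, in the gas phase; the free energies are for 298.15 K, each molecule taken as an ideal gas at 1 atm; two freely moving molecules have become one body at the saddle point, which trades translation and rotation for vibration, and the free energy counts this trade where the electronic energy does not. In electronic energy the barrier is 19.8 kcal/mol for the hydrogen member and 15.8 kcal/mol for the methylthio member; the methylthio member's is the lower by 4.0 kcal/mol. In free energy, the hydrogen member has a barrier of 32.0 kcal/mol and the methylthio member one of 30.1 kcal/mol, a gap of 1.9 kcal/mol with the methylthio member as the lower. With the change of the kind of energy the hydrogen member's barrier moves by +12.2 kcal/mol and the methylthio member's by +14.3 kcal/mol; the methylthio member's barrier less the hydrogen member's makes a gap of -4.0 kcal/mol before the change and of -1.9 kcal/mol after, a move of 2.1 kcal/mol. With 533 pairs of 315 reactions of this class counted, barriers move by 13.3 kcal/mol in the median, gaps by 0.6 kcal/mol, each taken without its sign; in eight of ten pairs the gap moves by 1.9 kcal/mol at most; among the 344 pairs with a called gap in electronic energy the order is the same in free energy for 265, the other way round for 4 and too close to call for 75; the count holds this pair too. If a further pair of this class is in question, the gap in electronic energy carries over to free energy as it is, within 1.9 kcal/mol in eight cases of ten; against a gap's 0.6 kcal/mol, a barrier's own median move is 13.3 kcal/mol: twice as much or more; the 1.9 kcal/mol comes from the spread of the gaps' moves and holds nothing of the error of the harmonic treatment. Here the gap moves by 2.1 kcal/mol and so lies beyond the 1.9 kcal/mol that eight of ten keep; and the order stands: the lower barrier is the methylthio member's in electronic energy and in free energy.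

How often such an estimate holds was counted on some computed cases of the class; for further cases it may hold less often.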